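What exactly is the barrier of this step, when several numbers get quoted for one saddle point?

Fair question, and the answer begins with the drawing: `CC(=O)[N-:1][N+:3](C)=[CH2:4].FC(F)[C:5]#[CH:2]>>CC(=O)[N:1]1[N:3](C)[CH2:4][C:5](C(F)F)=[CH:2]1`. N1 bears the negative charge and the acetyl group. Its neighbour N3 bears the positive charge and a methyl group, and N3 is double-bonded to the methylene carbon C4. On the alkyne, C5 carries the difluoromethyl group and C2 is the terminal carbon. As drawn, from left to right, this step is a 1,3-dipolar cycloaddition of an azomethine imine to an alkyne. C4-C5 and N1-C2 are the new bonds, and C4-N3 drops to a single bond. The ring of the product has five members.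

Before any calculation, one can reason from these structures. The forecaster thought that the unsubstituted methylene made this dipole a favourable one. It reasoned that the two fluorines would lower the empty orbitals of the alkyne and draw C4 toward C5. It reasoned that N1 would then close onto C2. It expected an alkyne to be a stiffer partner than an alkene. The forecaster concluded that the barrier should stand clear of zero. The forecaster reasoned that the step should run strongly downhill because the triple bond would become a ring double bond and the dipole would lose its charge separation.

One saddle point can carry several correct numbers, and we will take them in turn. Here the level is ωB97M-V/def2-TZVP//B3LYP-D3(BJ)/def2-SVP in the gas phase, energies are told in electronic energy and a barrier is measured from the separated molecules, save where something else is named. The calculation gives this step an 8.8 kcal/mol barrier in electronic energy above the separated molecules at ωB97M-V/def2-TZVP//B3LYP-D3(BJ)/def2-SVP in the gas phase. The blind forecast of 14.0 kcal/mol for the barrier in electronic energy above the separated molecules at ωB97M-V/def2-TZVP//B3LYP-D3(BJ)/def2-SVP in the gas phase proved 5.2 kcal/mol too high.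

Where the count begins is the next thing to settle. The two partners can rest in a complex at the reactant end of the path, and that zero gives a 10.5 kcal/mol barrier in electronic energy above the complex of the two partners at ωB97M-V/def2-TZVP//B3LYP-D3(BJ)/def2-SVP in the gas phase. The gap between the two zeros can be read at the geometry's own level as well. Counted from the complex of the two partners the barrier in electronic energy at B3LYP-D3(BJ)/def2-SVP in the gas phase is 3.9 kcal/mol higher than counted from the separated molecules. Keep basis-set superposition in mind: with a double-zeta basis, partners that sit close use each other's basis functions, so the complex and the saddle point both come out a few kcal/mol too low relative to the separated molecules.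

Next comes the level of theory. Level after level on the same structures (the saddle point and the minima on both sides, from B3LYP-D3(BJ)/def2-SVP), the barrier in electronic energy above the separated molecules in the gas phase reads 3.8 kcal/mol at B3LYP-D3(BJ)/def2-SVP, 3.8 kcal/mol at B3LYP-D3(BJ)/6-31G(d), 7.5 kcal/mol at M06-2X/6-311+G(d,p), 6.2 kcal/mol at PBE0-D3(BJ)/def2-TZVP and 8.8 kcal/mol at ωB97M-V/def2-TZVP. Taking the shifts one at a time, from B3LYP-D3(BJ)/def2-SVP to B3LYP-D3(BJ)/6-31G(d)//B3LYP-D3(BJ)/def2-SVP the barrier, counted from the separated molecules, moves by 0.0 kcal/mol: the two values count as about the same; both barriers are in electronic energy in the gas phase. With B3LYP-D3(BJ)/def2-SVP as the reference, M06-2X/6-311+G(d,p)//B3LYP-D3(BJ)/def2-SVP gives a barrier, counted from the separated molecules, that is 3.7 kcal/mol higher, in electronic energy in the gas phase. With B3LYP-D3(BJ)/def2-SVP as the reference, PBE0-D3(BJ)/def2-TZVP//B3LYP-D3(BJ)/def2-SVP gives a barrier, counted from the separated molecules, that is 2.4 kcal/mol higher, in electronic energy in the gas phase.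

The solvent shifts come at the end of this list. For acetonitrile, at B3LYP-D3(BJ)/def2-SVP, in electronic energy, a conductor-like polarizable continuum model of acetonitrile in place of the gas phase raises the barrier, counted from the separated molecules, by 2.6 kcal/mol, and at B3LYP-D3(BJ)/def2-SVP, in electronic energy, the SMD (solvation model based on density) continuum model of acetonitrile in place of the gas phase raises the barrier, counted from the separated molecules, by 1.6 kcal/mol. For toluene, at B3LYP-D3(BJ)/def2-SVP, in electronic energy, a conductor-like polarizable continuum model of toluene in place of the gas phase raises the barrier, counted from the separated molecules, by 1.4 kcal/mol, and at B3LYP-D3(BJ)/def2-SVP, in electronic energy, the SMD (solvation model based on density) continuum model of toluene in place of the gas phase moves the barrier, counted from the separated molecules, by 0.6 kcal/mol: the two values count as about the same.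

That leaves the question of where the step leads. The step has a reaction energy that comes to -69.9 kcal/mol in electronic energy between the separate, relaxed molecules of the two sides at ωB97M-V/def2-TZVP//B3LYP-D3(BJ)/def2-SVP in the gas phase. The blind forecast of -52.0 kcal/mol for the reaction energy in electronic energy between the separate, relaxed molecules of the two sides at ωB97M-V/def2-TZVP//B3LYP-D3(BJ)/def2-SVP in the gas phase proved 17.9 kcal/mol too high. The path has a reaction energy that comes to -64.5 kcal/mol in electronic energy between the minima at the two ends of the path at ωB97M-V/def2-TZVP//B3LYP-D3(BJ)/def2-SVP in the gas phase. It also has a reaction energy that comes to -64.3 kcal/mol in electronic energy between the minima at the two ends of the path at B3LYP-D3(BJ)/def2-SVP in the gas phase.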